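`CC(=O)OC[C:8](COC(C)=O)=[C:2]=O.FC(F)(F)[C:9]#[CH:3]`

Which bonds have to be made and which broken among C8, C2, C3 and C9 in `CC(=O)OC[C:8](COC(C)=O)=[C:2]=O.FC(F)(F)[C:9]#[CH:3]>>CC(=O)OC[C:8]1(COC(C)=O)[C:2](=O)[CH:3]=[C:9]1C(F)(F)F`?

The step drawn here, read from left to right, is a [2+2] cycloaddition of a ketene with an alkyne to a cyclobutenone.

The two new bonds are C8-C9 and C2-C3, and each joins an atom of the ketene to an atom of the alkyne. C8-C9 forms between the substituted end of the ketene and the alkyne carbon that bears the trifluoromethyl group. C2-C3 forms between the central carbon of the ketene and the alkyne carbon that bears hydrogen. No pair of bonded atoms comes apart: what is gone is one of the two bonds between C8 and C2 and one of the three between C3 and C9. C8-C2 drops to a single bond. C3-C9 stands as a double bond on the product side.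

On the left, the ketene `CC(=O)OC[C:8](=[C:2]=O)COC(C)=O` has C2 between C8 and the carbonyl oxygen, with a double bond on each side of C2. C8 carries two identical arms, each a methylene group joined through oxygen to an acetyl group, an acetate ester. Its partner `[CH:3]#[C:9]C(F)(F)F` is a terminal alkyne with C3 at the open end.

On the right stands the cyclobutenone `CC(=O)OC[C:8]1(COC(C)=O)[C:2](=O)[CH:3]=[C:9]1C(F)(F)F`, whose ring has four carbon atoms. C2 is the carbonyl carbon of that ring, flanked by C8 and C3. C8 has four carbon neighbours: C2, C9 and the methylene carbons of the two arms.

Reaction energies are differences between the separate, relaxed molecules of the two sides; electronic energies in the gas phase are used throughout; one set of geometries, optimised at B3LYP-D3(BJ)/def2-SVP, serves both levels.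

From B3LYP-D3(BJ)/def2-SVP to B3LYP-D3(BJ)/def2-TZVP this step's reaction energy goes from -50.0 kcal/mol to -39.6 kcal/mol; that is a shift of +10.4 kcal/mol.

For this class (108 counted steps), the same change of level shifts the reaction energy by +7.3 kcal/mol in the median, by +6.0 kcal/mol to +9.0 kcal/mol in eight of ten; among those counted, this step lies over that span.

For a further step of this class, the estimate of the reaction energy at B3LYP-D3(BJ)/def2-TZVP is the value at B3LYP-D3(BJ)/def2-SVP plus 7.3 kcal/mol, allowing 1.7 kcal/mol (how far that span reaches from its median); it is the shift's spread that the margin measures: how near either level comes to the true value is another matter.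

Applied to this step, the rule turns -50.0 kcal/mol into -42.7 kcal/mol (plus 7.3 kcal/mol), against -39.6 kcal/mol at B3LYP-D3(BJ)/def2-TZVP; the difference, 3.1 kcal/mol, is outside the margin; if the 7.3 kcal/mol is left out, the gap comes to 10.4 kcal/mol.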